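The first partner, `C=[CH:7][NH:2]C`, carries on its nitrogen N2 a methyl group, a hydrogen and the vinyl carbon C7, which is doubly bonded to a terminal methylene carbon. The second partner, `N[CH:9]=[O:1]`, has a carbon C9 that bears a hydrogen, an amino group and the doubly bonded oxygen O1. In the product `C=[CH:7][O:1][CH:9](N)[NH:2]C` the oxygen sits between C7 and C9, and C9 holds both nitrogen groups. Reading the labelled equation `C=[CH:7][NH:2]C.N[CH:9]=[O:1]>>C=[CH:7][O:1][CH:9](N)[NH:2]C`, N2-C9 forms, C7-O1 forms, N2-C7 breaks, and C9-O1 drops to a single bond. The reacting atoms N2, C9, O1 and C7 form a ring of four atoms at the transition state.

From the structures one would expect N2 to reach toward C9 as the opening motion. The forecaster reasoned that the amino group on C9 would make this carbon a poor target, since its lone pair was thought to be shared with the carbon-oxygen double bond. The forecaster argued that charge would then gather on O1, so that the oxygen should turn toward C7. The forecaster judged that loss of N2-C7 with no support from oxygen would leave a vinyl cation, so it expected C7-O1 to change before N2-C7. The forecaster concluded that the path would run in two stages through a single transition state, because the attack on C9 was expected to come first and the other two changes afterwards. The forecaster pictured that transition state as late, in the region where the bond from nitrogen to the vinyl carbon would be giving way. The forecaster thought that a four-membered arrangement would offer poor overlap, and it reasoned that this should add to the cost of the unreactive carbonyl carbon in the barrier.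

Two conventions are needed to follow the path. On energies, unless something else is named, an energy here is an electronic energy at B3LYP-D3(BJ)/def2-SVP in the gas phase, and a barrier is counted from the complex of the two partners. On bonding, by bond order is meant the Wiberg bond order in the IAO basis.

The place to look at the reactant end is the pair of contacts across the four-membered ring, set beside the bond that still ties N2 to C7. There, 1% into the stretch of the path in which the bonds change, the electronic energy at B3LYP-D3(BJ)/def2-SVP in the gas phase stands at 14.8 kcal/mol above the complex of the two partners; N2-C9 is 2.35 Å long (bond order 0.08), C7-O1 is 2.61 Å long (0.01), N2-C7 is 1.39 Å long (1.12). What to look at next is the same three distances around the middle of the stretch. In the calculation, 49% into that stretch the energy stands at 57.5 kcal/mol; N2-C9 is 1.62 Å long (bond order 0.67), C7-O1 is 1.95 Å long (0.23), N2-C7 is 1.51 Å long (0.91).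

Do the bonds change together or one after the other? For the two new bonds, along the path C7-O1 lags behind N2-C9. Along the path N2-C7 lags behind N2-C9. Regarding the number of stages, the blind forecast that the path would run in two stages does not hold: along the path the bonds change in one stage. The forecast that C7-O1 would change before N2-C7 along the path stays open: the calculation does not settle it.

Where does the transition state lie? According to the computed path, the transition state lies at 67% of the stretch of the path in which the bonds change. As to its position, the blind forecast that the transition state would be late holds: judged by how far the bond changes have come, the transition state is late.

How high is the top? The optimised saddle point corresponds to a barrier of 68.3 kcal/mol in electronic energy above the complex of the two partners at B3LYP-D3(BJ)/def2-SVP in the gas phase. On the same geometries the second functional yields a barrier of 62.5 kcal/mol in electronic energy above the complex of the two partners at ωB97M-V/def2-TZVP//B3LYP-D3(BJ)/def2-SVP in the gas phase. For the height, the blind forecast of 48.0 kcal/mol for the barrier in electronic energy above the complex of the two partners at B3LYP-D3(BJ)/def2-SVP in the gas phase lies 20.3 kcal/mol under the calculated value.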